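I start with the drawing: `Br[c:7]1[cH:4][cH:1]o[cH:5]1.c1coc([C:3](c2ccco2)=[S:9])c1>>Br[C:7]1=[CH:4][C@H:1]2O[C@@H:5]1[S:9][C:3]2(c1ccco1)c1ccco1`

Two molecules stand on the left. The bromofuran is a five-membered ring with one oxygen. C1 and C5 are the two ring carbons bonded to that oxygen, and each carries one hydrogen. C4 sits next to C1 and carries a hydrogen too. C7 sits next to C5 and carries the bromine. In the second molecule, C3 carries two furan rings, each attached through a ring carbon next to its ring oxygen. S9 is double-bonded to C3.

Now the changes. Two bonds form: C1-C3 and C5-S9. C3-S9 drops to a single bond. C4-C7 rises to a double bond. C1-C4 and C7-C5 drop to single bonds. The oxygen ends up bridging C1 and C5, and the bromine stays on C7.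

The step drawn here, read from left to right, is a hetero-Diels-Alder reaction of a diene with a thiocarbonyl compound.

I have four questions. How high is the saddle point of this step? From which point do I count it? What happens to the number when I keep the geometries and change the level? Where does the step end?

I fix my convention now: the level is ωB97M-V/def2-TZVP//B3LYP-D3(BJ)/def2-SVP in the gas phase, the energies are given in electronic energy and a barrier is counted from the separated molecules, unless something else is named. For this step the calculation gives a 12.1 kcal/mol barrier above the separated molecules, in electronic energy at ωB97M-V/def2-TZVP//B3LYP-D3(BJ)/def2-SVP in the gas phase.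

I move my starting point. The two partners also sit together in a complex at the reactant end of the path, and that minimum is a zero of its own. The same saddle point carries an 18.4 kcal/mol barrier above the complex of the two partners, in electronic energy at ωB97M-V/def2-TZVP//B3LYP-D3(BJ)/def2-SVP in the gas phase.

I want the gap between the two zeros at the level of the geometry. Counted from the complex of the two partners the barrier in electronic energy at B3LYP-D3(BJ)/def2-SVP in the gas phase is 8.5 kcal/mol higher than counted from the separated molecules. One caution: in a basis of this size each partner borrows the other's basis functions once the two are close, which lowers the complex and the transition state by a few kcal/mol against the separated molecules (basis-set superposition).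

Next I hold the geometries fixed and vary the level. What does each one give? On the geometries optimised at B3LYP-D3(BJ)/def2-SVP, the saddle point's and those of the minima on both sides, the barrier in electronic energy above the separated molecules in the gas phase comes to 12.2 kcal/mol at B3LYP-D3(BJ)/def2-SVP, 15.8 kcal/mol at B3LYP-D3(BJ)/def2-TZVP, 10.6 kcal/mol at PBE0-D3(BJ)/def2-TZVP, 16.7 kcal/mol at ωB97X-D/def2-TZVP and 12.1 kcal/mol at ωB97M-V/def2-TZVP.

I take the shifts against the geometry's own level in turn. Set against B3LYP-D3(BJ)/def2-SVP, B3LYP-D3(BJ)/def2-TZVP//B3LYP-D3(BJ)/def2-SVP raises the barrier, counted from the separated molecules, by 3.6 kcal/mol; both barriers are in electronic energy in the gas phase. Next, set against B3LYP-D3(BJ)/def2-SVP, PBE0-D3(BJ)/def2-TZVP//B3LYP-D3(BJ)/def2-SVP lowers the barrier, counted from the separated molecules, by 1.6 kcal/mol; both barriers are in electronic energy in the gas phase. Then, set against B3LYP-D3(BJ)/def2-SVP, ωB97X-D/def2-TZVP//B3LYP-D3(BJ)/def2-SVP raises the barrier, counted from the separated molecules, by 4.5 kcal/mol; both barriers are in electronic energy in the gas phase.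

Where does the step lead? The step has a 9.0 kcal/mol reaction energy between the minima at the two ends of the path, in electronic energy at B3LYP-D3(BJ)/def2-SVP in the gas phase. The step also has a -2.2 kcal/mol reaction energy between the minima at the two ends of the path, in electronic energy at ωB97M-V/def2-TZVP//B3LYP-D3(BJ)/def2-SVP in the gas phase.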